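In `Cl[C:9]([CH:7]=[C:8]=[O:3])=[O:5].C[C:1](CC1CC1)=[O:2]>>C[C@@:1]1(CC2CC2)[O:5][C:9](Cl)=[CH:7][C:8](=[O:3])[O:2]1`, the left side holds a ketene with an acid chloride group on C7 and a ketone with a methyl group and a cyclopropylmethyl group on its carbonyl carbon C1. As drawn, from left to right, this step is a [4+2] cycloaddition of an alpha-oxoketene with a carbonyl compound to a 1,3-dioxin-4-one. In `[O:3]=[C:8]=[CH:7][C:9](=[O:5])Cl`, C7 carries one hydrogen and stands between two carbons: the ketene carbon C8, doubly bonded to both C7 and O3, and the acid chloride carbon C9, which bears chlorine and is doubly bonded to O5. The second molecule, `C[C:1](=[O:2])CC1CC1`, has its carbonyl group in the double bond C1-O2. The right side holds one molecule, `C[C@:1]1(CC2CC2)[O:2][C:8](=[O:3])[CH:7]=[C:9](Cl)[O:5]1`, with a six-membered ring of C1, O5, C9, C7, C8 and O2. Two bonds are new, O5-C1 and C8-O2, and no atom leaves either partner. C1-O2 drops to a single bond, as do O5-C9 and C7-C8, while C9-C7 rises to a double bond. C1 bears the ring oxygens O2 and O5 beside its two carbon groups and is drawn with a defined configuration. C8 is a carbonyl carbon in the ring, with O3 as its oxygen outside the ring. All energies are electronic energies in the gas phase; by reaction energy is meant the difference between the separate, relaxed molecules of the two sides; one set of geometries, optimised at B3LYP-D3(BJ)/def2-SVP, serves both levels. For this step the calculation gives a reaction energy of -22.5 kcal/mol at M06-2X/def2-TZVP and of -20.7 kcal/mol at ωB97M-V/def2-TZVP, a shift of +1.8 kcal/mol. Over 473 counted steps of this class, shifts run from +1.2 kcal/mol to +2.5 kcal/mol in eight cases of ten, with a median of +1.9 kcal/mol; this step is among those counted and lies inside that span. On a further step of the class, its reaction energy at M06-2X/def2-TZVP plus 1.9 kcal/mol stands for the one at ωB97M-V/def2-TZVP, usually to within 0.7 kcal/mol (how far that span reaches from its median); it is the shift's spread that the margin measures: how near either level comes to the true value is another matter. For this step the rule yields -22.5 kcal/mol plus 1.9 kcal/mol, that is -20.6 kcal/mol, against -20.7 kcal/mol at ωB97M-V/def2-TZVP, 0.1 kcal/mol away, inside the margin.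

How often such an estimate holds was counted on some computed cases of the class; for further cases it may hold less often.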